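Let us put the step on the board and read it slowly: `C1C[N+:4]([O-:7])=[CH:1]C1.C[N:3]=[C:8]=O>>C[N:3]1[C@H:1]2CCC[N:4]2[O:7][C:8]1=O`.

On the left we have a five-membered ring with N4 and C1 in it, joined by a double bond. N4 carries a formal positive charge and bears O7, which carries a formal negative charge. C1 bears one hydrogen and a methylene group of the ring. In the second molecule, N3 bears a methyl group and is double-bonded to C8, and C8 has a further oxygen double-bonded to it.

Now we compare the two sides. Two bonds form: C1-N3 and O7-C8. C1-N4 drops to a single bond, and N3-C8 drops to a single bond. The ring of the left-hand molecule stays, and a second ring closes through N3, C8 and O7, with the exocyclic oxygen still on C8.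

The step drawn here, read from left to right, is a 1,3-dipolar cycloaddition of a nitrone to an isocyanate.

The calculation locates a saddle point for this step, in which the reacting atoms form a ring of five atoms, with the exo shape. That saddle point and the minima on both sides are optimised at B3LYP-D3(BJ)/def2-SVP. Every other level we write up here is a single point on those geometries.

We have two questions on the board. How far does the barrier differ at B3LYP-D3(BJ)/def2-TZVP, where the basis set changes? And how far at PBE0-D3(BJ)/def2-TZVP, where the basis set stays as in that second level and the functional changes?

Energies are given in electronic energy at B3LYP-D3(BJ)/def2-SVP in the gas phase and a barrier is counted from the separated molecules, unless something else is named.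

Taking the basis set first, set against B3LYP-D3(BJ)/def2-SVP, B3LYP-D3(BJ)/def2-TZVP//B3LYP-D3(BJ)/def2-SVP raises the barrier, counted from the separated molecules, by 4.0 kcal/mol; both barriers are in electronic energy in the gas phase. Next in the calculation, set against B3LYP-D3(BJ)/def2-SVP, PBE0-D3(BJ)/def2-TZVP//B3LYP-D3(BJ)/def2-SVP raises the barrier, counted from the separated molecules, by 1.2 kcal/mol; both barriers are in electronic energy in the gas phase.

Turning to the barriers themselves, the barrier in electronic energy above the separated molecules in the gas phase, always with the saddle point and the minima on both sides as optimised at B3LYP-D3(BJ)/def2-SVP, comes to 9.1 kcal/mol at B3LYP-D3(BJ)/def2-SVP, 13.1 kcal/mol at B3LYP-D3(BJ)/def2-TZVP and 10.3 kcal/mol at PBE0-D3(BJ)/def2-TZVP.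

That leaves the two ends of the step: the separate nitrone and isocyanate on the left, the bicyclic product on the right. What energy lies between them at each of these levels?

We write down a reaction energy of -32.2 kcal/mol at B3LYP-D3(BJ)/def2-SVP in the gas phase, in electronic energy, between the separate, relaxed molecules of the two sides. Beside it stands a reaction energy of -24.9 kcal/mol at B3LYP-D3(BJ)/def2-TZVP//B3LYP-D3(BJ)/def2-SVP in the gas phase, in electronic energy, between the separate, relaxed molecules of the two sides. The third entry on the board is a reaction energy of -33.5 kcal/mol at PBE0-D3(BJ)/def2-TZVP//B3LYP-D3(BJ)/def2-SVP in the gas phase, in electronic energy, between the separate, relaxed molecules of the two sides.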